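The question: follow the step `Cl/[CH:4]=[CH:1]/[CH:2]=[O:8].CO[C:7](C)=[CH2:9]>>CO[C@@:7]1(C)[O:8][CH:2]=[CH:1][C@H:4](Cl)[CH2:9]1` from its two partners to the ring, and say how high its barrier is and where its transition state lies.

In `[O:8]=[CH:2]/[CH:1]=[CH:4]/Cl`, C4 bears the chlorine and is doubly bonded to C1. C1 is joined to C2, the aldehyde carbon, and O8 is the aldehyde oxygen. In `[CH2:9]=[C:7](C)OC`, C7 bears a methoxy group and a methyl group, and its double bond goes to the methylene end C9. Two bonds form, C4-C9 and O8-C7. As drawn, C4-C1 drops to a single bond, C1-C2 rises to a double bond, C2-O8 drops to a single bond and C9-C7 drops to a single bond. The drawn product holds a six-membered ring of five carbons and one oxygen, with the chlorine still on C4 and both the methoxy and methyl groups on C7.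

The step drawn here, read from left to right, is a hetero-Diels-Alder reaction of a heterodiene with an alkene.

From the structures one would expect C9 to be the nucleophilic end of the enol ether and C4 the electrophilic end of the other partner. The forecaster reasoned that this polarisation should make C4-C9 form first and leave O8-C7 to close later. The forecaster thought that the methoxy group would support the charge building at C7 during that closure. The forecaster expected a path in two stages. The carbon-carbon bond would close, and then the carbon-oxygen bond would close after the barrier. The forecaster judged that the transition state would be central. The forecaster reasoned that the two partners would be well matched, and that this match should lower the barrier.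

For what follows, the level is B3LYP-D3(BJ)/def2-SVP in the gas phase, the energies are given in electronic energy and a barrier is counted from the complex of the two partners, unless something else is named. The transition state computed for this step is the endo one. Endo and exo go by the alkene's methyl group here, and not by its ether group. By bond order is meant the Wiberg bond order in the IAO basis, by charge the IAO charge.

Where does the transition state lie? The transition state comes at 33% of the stretch of the path in which the bonds change. For the atoms C4, C9, O8 and C7, once 33% of the stretch of the path in which the bonds change lies behind, the electronic energy at B3LYP-D3(BJ)/def2-SVP in the gas phase has come to 16.4 kcal/mol above the complex of the two partners; C4-C9 measures 1.99 Å (bond order 0.51), O8-C7 measures 2.56 Å (0.11). At the transition state, O8-C7 is less advanced than C4-C9. On the position of this point, the blind forecast that the transition state would be central does not hold: at the transition state the two forming bonds stand, on average, at 31% of their change in bond order; under 40% counts as early and over 60% as late, so it is early; the per cent of the stretch measures something else, the place on the way.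

For the height of the climb, the step has a 20.0 kcal/mol barrier at ωB97M-V/def2-TZVP//B3LYP-D3(BJ)/def2-SVP in the gas phase, in electronic energy, above the complex of the two partners. The path's own barrier is a 16.4 kcal/mol barrier at B3LYP-D3(BJ)/def2-SVP in the gas phase, in electronic energy, above the complex of the two partners. The blind forecast of 17.0 kcal/mol for the barrier in electronic energy above the complex of the two partners at B3LYP-D3(BJ)/def2-SVP in the gas phase proved 0.6 kcal/mol too high, which counts as a hit.

Do C4-C9 and O8-C7 change together or one after the other? The blind forecast that C4-C9 would change before O8-C7 along the path holds: along the path C4-C9 changes before O8-C7. C4-C9 is half changed at 33% of the stretch of the path in which the bonds change, and O8-C7 is half changed at 71% of that stretch. As for the shape of the path, the blind forecast that the path would run in two stages does not hold: the path runs in one stage.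

Turning once more to C4-C9 and O8-C7, once 98% of the stretch of the path in which the bonds change lies behind, the electronic energy at B3LYP-D3(BJ)/def2-SVP in the gas phase has come to 16.0 kcal/mol below the complex of the two partners; C4-C9 measures 1.53 Å (bond order 0.99), O8-C7 measures 1.56 Å (0.80). At 98% of that stretch the path is not yet at its end: the energy there lies 14.0 kcal/mol above the minimum at the product end of the path. For the step as drawn the calculation gives a -30.0 kcal/mol reaction energy at B3LYP-D3(BJ)/def2-SVP in the gas phase, in electronic energy, between the minima at the two ends of the path.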